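The reaction `N#Cc1cccc([C:6](=[CH2:8])/[CH:7]=[CH:4]\[CH:10]=[CH:2]/[CH3:11])c1>>N#Cc1cccc(/[C:6]([CH3:8])=[CH:7]/[CH:4]=[CH:10]\[CH:2]=[CH2:11])c1` requires one new bond, H11-C8, and the loss of one old bond, H11-C11. C11 is the methyl carbon at one end of a chain of seven carbons; C8 is the methylene carbon at the other end, attached to C6, which also carries a benzene ring with a cyano group. The step drawn here, read from left to right, is a [1,7]-sigmatropic hydrogen shift. In the drawn chain, C6-C8 drops to a single bond and C7-C6 rises to a double bond; C4-C7 drops to a single bond and C10-C4 rises to a double bond; C2-C10 drops to a single bond and C11-C2 rises to a double bond. The saddle point and the minima on both sides were optimised at B3LYP-D3(BJ)/def2-SVP in gas phase, and each further level is a single point on those structures. How high is the barrier to carrying H11 from one end of the chain to the other? What energy separates the two sides? And how far do these two numbers differ from level to level?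

Barriers are counted from the reactant at its lowest located minimum; unless something else is named they are given in electronic energy, in the gas phase, at B3LYP-D3(BJ)/def2-SVP. The calculation gives the step a barrier in electronic energy above the reactant at its lowest located minimum at B3LYP-D3(BJ)/def2-SVP in the gas phase that comes to 19.0 kcal/mol. The overall change carries a reaction energy in electronic energy between the separate, relaxed molecules of the two sides at B3LYP-D3(BJ)/def2-SVP in the gas phase that comes to -3.6 kcal/mol.

The basis set is the next thing to change. The step here has a barrier in electronic energy above the reactant at its lowest located minimum at B3LYP-D3(BJ)/6-31G(d)//B3LYP-D3(BJ)/def2-SVP in the gas phase that comes to 20.2 kcal/mol. The overall change comes out as a reaction energy in electronic energy between the separate, relaxed molecules of the two sides at B3LYP-D3(BJ)/6-31G(d)//B3LYP-D3(BJ)/def2-SVP in the gas phase that comes to -3.1 kcal/mol. In electronic energy in the gas phase, the change from B3LYP-D3(BJ)/def2-SVP to B3LYP-D3(BJ)/6-31G(d)//B3LYP-D3(BJ)/def2-SVP raises the barrier, counted from the reactant at its lowest located minimum, by 1.2 kcal/mol.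

A different functional with the original basis set comes next. The step now shows a barrier in electronic energy above the reactant at its lowest located minimum at ωB97X-D/def2-SVP//B3LYP-D3(BJ)/def2-SVP in the gas phase that comes to 21.6 kcal/mol. For the overall change there is a reaction energy in electronic energy between the separate, relaxed molecules of the two sides at ωB97X-D/def2-SVP//B3LYP-D3(BJ)/def2-SVP in the gas phase that comes to -2.2 kcal/mol. In electronic energy in the gas phase, the change from B3LYP-D3(BJ)/def2-SVP to ωB97X-D/def2-SVP//B3LYP-D3(BJ)/def2-SVP raises the barrier, counted from the reactant at its lowest located minimum, by 2.6 kcal/mol.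

Two levels remain that share a basis set of their own. One assigns the step a barrier in electronic energy above the reactant at its lowest located minimum at M06-2X/def2-TZVP//B3LYP-D3(BJ)/def2-SVP in the gas phase that comes to 23.7 kcal/mol. Its figure for the overall change is a reaction energy in electronic energy between the separate, relaxed molecules of the two sides at M06-2X/def2-TZVP//B3LYP-D3(BJ)/def2-SVP in the gas phase that comes to -3.0 kcal/mol. In electronic energy in the gas phase, the change from B3LYP-D3(BJ)/def2-SVP to M06-2X/def2-TZVP//B3LYP-D3(BJ)/def2-SVP raises the barrier, counted from the reactant at its lowest located minimum, by 4.7 kcal/mol. The other assigns the step a barrier in electronic energy above the reactant at its lowest located minimum at ωB97M-V/def2-TZVP//B3LYP-D3(BJ)/def2-SVP in the gas phase that comes to 25.6 kcal/mol. Its figure for the overall change is a reaction energy in electronic energy between the separate, relaxed molecules of the two sides at ωB97M-V/def2-TZVP//B3LYP-D3(BJ)/def2-SVP in the gas phase that comes to -2.1 kcal/mol. In electronic energy in the gas phase, the change from B3LYP-D3(BJ)/def2-SVP to ωB97M-V/def2-TZVP//B3LYP-D3(BJ)/def2-SVP raises the barrier, counted from the reactant at its lowest located minimum, by 6.6 kcal/mol.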